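Two bonds have to break in `CCC[C:10]1=[CH:6][CH2:7][S:8](=O)(=O)[CH2:3][CH:1]=[C:2]1C>>CCC/[C:10]([CH:6]=[CH2:7])=[C:2](\C)[CH:1]=[CH2:3].O=[S:8]=O`: C7-S8 and C3-S8.

As drawn, from left to right, this step is a cheletropic loss of sulfur dioxide from a 2,7-dihydrothiepine 1,1-dioxide to a hexa-1,3,5-triene whose middle double bond is cis along the chain.

In the triene that forms, the chain runs cis through the middle double bond, so the two other groups on that bond, one of them a methyl group, stand cis to each other; whether the bond is labelled E or Z depends only on the priority ranks of its groups.

Which ring holds these two bonds? It has seven atoms: S8, C3, C1, C2, C10, C6 and C7. S8 carries two oxygen atoms, each drawn with a double bond, and its two carbon neighbours, C3 and C7, are methylene carbons with two hydrogens each.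

Where are the double bonds of the ring? They are C2-C1 and C6-C10, and the single bond C10-C2 links them.

What sits on those four carbons? C2 carries a methyl group and C10 a propyl chain, while C1 and C6 carry one hydrogen each.

What changes along the carbon chain? C2-C1 drops to a single bond, and C6-C10 drops to a single bond. C7-C6 rises to a double bond, C10-C2 rises to a double bond, and C1-C3 rises to a double bond.

What are the two products? S8 leaves with both its oxygen atoms as `O=S=O`. The open chain of `[CH2:3]=[CH:1]/[C:2](C)=[C:10](\[CH:6]=[CH2:7])CCC` ends in C7 and C3.

The barriers told here are electronic energies, all at B3LYP-D3(BJ)/def2-SVP; as its zero a barrier has the reactant at its lowest located minimum; a solvent model enters by single points alone, on the geometries optimised in the gas phase.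

For this step the calculation gives a barrier of 24.1 kcal/mol in the gas phase and of 24.8 kcal/mol in a conductor-like polarizable continuum model of toluene, a shift of +0.7 kcal/mol with the change of medium.

Taking the 137 counted steps of the class together, the same change of medium shifts the barrier by +0.6 kcal/mol in the median, and by +0.1 kcal/mol to +0.8 kcal/mol in eight of ten; this step, itself counted, lies within that span.

For a further step that belongs to this class, its barrier in the gas phase plus 0.6 kcal/mol stands for the one in the conductor-like model of toluene; the margin on that is 0.5 kcal/mol, the farthest that the span runs from its median; the margin tells how well the one medium's barrier can stand in for the other's, nothing on the continuum model's accuracy; the margin of this class is larger than half of its median shift (0.5 kcal/mol against 0.6 kcal/mol): in eight of ten counted steps the barrier shifts the same way, by +0.1 kcal/mol at one end and +0.8 kcal/mol at the other.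

Taking this step as the case, 24.1 kcal/mol plus 0.6 kcal/mol is 24.7 kcal/mol, beside 24.8 kcal/mol computed in the conductor-like model of toluene; the gap, 0.1 kcal/mol, lies inside the margin; with nothing added the gap would be 0.7 kcal/mol. B3LYP-D3(BJ)/def2-SVP puts this step's gas-phase barrier too low: on the same geometries ωB97M-V/def2-TZVP gives 40.8 kcal/mol.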